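`N#C[C:2]1=[CH:4][CH:3]=[CH:9]C1.O=[N+]([O-])[C:6]#[C:7]C(F)(F)F`

Bonds to make: C2-C7 and C9-C6, and the whole change as drawn is `N#C[C:2]1=[CH:4][CH:3]=[CH:9]C1.O=[N+]([O-])[C:6]#[C:7]C(F)(F)F>>N#C[C@:2]12C[C@H:9]([CH:3]=[CH:4]1)[C:6]([N+](=O)[O-])=[C:7]2C(F)(F)F`. C2 is the ring carbon with the cyano group in the five-membered ring of `N#C[C:2]1=[CH:4][CH:3]=[CH:9]C1`; in `O=[N+]([O-])[C:6]#[C:7]C(F)(F)F`, C7 carries the trifluoromethyl group and C6 the nitro group. Nothing gets broken outright. In the drawing, C2-C4 drops to a single bond, C3-C9 drops to a single bond, C4-C3 rises to a double bond, and C7-C6 goes from triple to double. As drawn, from left to right, this step is a Diels-Alder reaction with an alkyne as the dienophile. The reacting atoms C2, C4, C3, C9, C6 and C7 form a ring of six atoms at the transition state.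

Note for later: "the barrier" of this one saddle point comes as several numbers, all correct. How high is it? Counted from where? How far does the number move when the energy method changes on the same geometries?

What follows is electronic energy at ωB97M-V/def2-TZVP on geometries from B3LYP-D3(BJ)/def2-SVP in the gas phase, with each barrier counted from the separated molecules, wherever nothing else is named. The step has a barrier of 8.7 kcal/mol in electronic energy above the separated molecules at ωB97M-V/def2-TZVP//B3LYP-D3(BJ)/def2-SVP in the gas phase.

That zero is one starting point. The two partners also form a complex, a minimum at the reactant end of the path, and that minimum is a starting point of its own. Counted from there, the saddle point carries a barrier of 14.4 kcal/mol in electronic energy above the complex of the two partners at ωB97M-V/def2-TZVP//B3LYP-D3(BJ)/def2-SVP in the gas phase. How far apart do the two zeros lie at the level of the geometries? Counted from the complex of the two partners the barrier in electronic energy at B3LYP-D3(BJ)/def2-SVP in the gas phase is 8.2 kcal/mol higher than counted from the separated molecules. One caution: in a basis of this size each partner borrows the other's basis functions once the two are close, which lowers the complex and the transition state by a few kcal/mol against the separated molecules (basis-set superposition).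

Next question: the geometries stay put and only the energy method changes. What does each method give? Side by side, the barrier in electronic energy above the separated molecules in the gas phase, always with the saddle point and the minima on both sides as optimised at B3LYP-D3(BJ)/def2-SVP, comes to 3.9 kcal/mol at B3LYP-D3(BJ)/def2-SVP, 13.3 kcal/mol at B3LYP/6-31G(d), 9.2 kcal/mol at M06-2X/def2-TZVP, 5.5 kcal/mol at PBE0-D3(BJ)/def2-TZVP and 8.7 kcal/mol at ωB97M-V/def2-TZVP. Take the comparisons with the geometry's own level one at a time. Going from B3LYP-D3(BJ)/def2-SVP to B3LYP/6-31G(d)//B3LYP-D3(BJ)/def2-SVP, in electronic energy in the gas phase, raises the barrier, counted from the separated molecules, by 9.4 kcal/mol. Next, going from B3LYP-D3(BJ)/def2-SVP to M06-2X/def2-TZVP//B3LYP-D3(BJ)/def2-SVP, in electronic energy in the gas phase, raises the barrier, counted from the separated molecules, by 5.3 kcal/mol. Then, going from B3LYP-D3(BJ)/def2-SVP to PBE0-D3(BJ)/def2-TZVP//B3LYP-D3(BJ)/def2-SVP, in electronic energy in the gas phase, raises the barrier, counted from the separated molecules, by 1.6 kcal/mol.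

Where does the step lead? The path has a reaction energy that comes to -38.8 kcal/mol in electronic energy between the minima at the two ends of the path at B3LYP-D3(BJ)/def2-SVP in the gas phase. It also has a reaction energy that comes to -44.2 kcal/mol in electronic energy between the minima at the two ends of the path at ωB97M-V/def2-TZVP//B3LYP-D3(BJ)/def2-SVP in the gas phase.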